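The first thought of a forecaster who sees only the structures would go to the two molecules left of the arrow and to the new ring on its right. The step as drawn runs `Br[C:6]([CH:2]=[CH2:8])=[CH2:4].C/[N:9]=[CH:7]/C1OCCO1>>C[N:9]1[CH2:8][CH:2]=[C:6](Br)[CH2:4][C@H:7]1C1OCCO1`. The step drawn here, read from left to right, is a hetero-Diels-Alder reaction of a diene with a heterodienophile. Partner A is `[CH2:8]=[CH:2][C:6](=[CH2:4])Br`, which bears C2, C4, C6 and C8, and partner B is `C/[N:9]=[CH:7]/C1OCCO1`, which bears C7 and N9. Read off the drawing, two bonds form, C4-C7 and C8-N9, and they close a ring of six atoms: N9, C8, C2, C6, C4 and C7. Inside that ring C6-C2 rises to a double bond. C4-C6 drops to a single bond, C2-C8 drops to a single bond and C7-N9 drops to a single bond. The bromine stays on C6, the methyl group stays on N9 and the dioxolane ring stays on C7.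

The forecaster reasoned that a neutral imine with no acid and no charge should be a sluggish partner. It reasoned that nothing around the two molecules would assist them. The barrier was thought to lie above that of a plain hydrocarbon cycloaddition. The forecaster argued that the diene should be the nucleophilic component and that C7 should be the electrophilic site. It expected C4-C7 to be clearly the shorter of the two forming bonds at the saddle point. The forecaster thought that the lone pair and the methyl group on N9 would make approach to that atom less favourable. The forecaster pictured both forming bonds as still long and the diene as only partly bent. Such a saddle point should sit midway along the path.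

The calculation locates a saddle point with a single imaginary frequency of 479i cm-1, and the path runs in one stage. The energy of that point is the next question. Unless the sentence names something else, read every energy as electronic energy at ωB97X-D/def2-TZVP on geometries from B3LYP-D3(BJ)/def2-SVP in the gas phase and every barrier as measured from the separated molecules. As for the height of the step, the barrier in electronic energy above the separated molecules in the gas phase, always with the saddle point and the minima on both sides as optimised at B3LYP-D3(BJ)/def2-SVP, comes to 16.8 kcal/mol at B3LYP-D3(BJ)/def2-SVP, 16.9 kcal/mol at B3LYP-D3(BJ)/6-31G(d), 20.0 kcal/mol at PBE0-D3(BJ)/def2-TZVP, 24.6 kcal/mol at ωB97M-V/def2-TZVP and 26.0 kcal/mol at ωB97X-D/def2-TZVP. The blind forecast of 28.0 kcal/mol for the barrier in electronic energy above the separated molecules at ωB97X-D/def2-TZVP//B3LYP-D3(BJ)/def2-SVP in the gas phase proved 2.0 kcal/mol too high, which counts as a hit. Beyond the saddle point lies the product, with a reaction energy of -36.9 kcal/mol between the separate, relaxed molecules of the two sides, in electronic energy at ωB97X-D/def2-TZVP//B3LYP-D3(BJ)/def2-SVP in the gas phase.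

The cost of reaching the saddle point can be split between the two partners. The 24.3 kcal/mol of electronic energy to distort partner A, the 11.3 kcal/mol of electronic energy to distort partner B and the electronic interaction energy of -18.8 kcal/mol between them add up to the barrier of 16.8 kcal/mol in electronic energy above the separated molecules at B3LYP-D3(BJ)/def2-SVP in the gas phase. The electronic distortion energy of partner B at B3LYP-D3(BJ)/def2-SVP in the gas phase, 11.3 kcal/mol, is smaller than that of partner A, 24.3 kcal/mol. The frontier orbitals of the separate molecules offer a further view. Of the two possible pairings, the gap from the HOMO of partner A to the LUMO of partner B at B3LYP-D3(BJ)/def2-SVP, 6.3 eV, is larger than the gap from the HOMO of partner B to the LUMO of partner A at B3LYP-D3(BJ)/def2-SVP, 5.5 eV. Going from the gas phase to the SMD (solvation model based on density) continuum model of toluene at B3LYP-D3(BJ)/def2-SVP, in electronic energy, moves the barrier, counted from the separated molecules, by 0.4 kcal/mol: the two values count as about the same. Going from the gas phase to a conductor-like polarizable continuum model of acetonitrile at B3LYP-D3(BJ)/def2-SVP, in electronic energy, raises the barrier, counted from the separated molecules, by 1.5 kcal/mol.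

At the saddle point the reacting atoms form a ring of six atoms, in the endo shape. For the new carbon-carbon bond, the path ends with C4-C7 at 1.54 Å at the product end of the path, and the saddle point has C4-C7 at 2.16 Å at the transition state. The forecast of 2.12 Å for C4-C7 proved 0.04 Å too short, which counts as a hit. The new carbon-nitrogen bond finishes with C8-N9 at 1.46 Å at the product end of the path, and the saddle point holds C8-N9 at 2.13 Å at the transition state. The forecast of 2.40 Å for C8-N9 proved 0.27 Å too long. As for the motion across the saddle point, C4-C7 makes up 53% of the stretching of the two forming bonds in the imaginary mode, and C8-N9 makes up 47% of the stretching of the two forming bonds in the imaginary mode.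

How far has the electronic structure moved by then? The bond orders are of Wiberg's kind, in the IAO basis and the charges are IAO charges, at B3LYP-D3(BJ)/def2-SVP. In the diene frame the saddle point carries a C6-C2 bond order of 1.37 at the transition state and a C4-C6 bond order of 1.45. The outer diene bond shows a C2-C8 bond order of 1.49, and the imine bond shows a C7-N9 bond order of 1.50. Between the partners, partner A has given up 0.05 e of charge at the transition state, and partner B has taken up 0.05 e of charge at the transition state. Then the forming bonds themselves. The bond order of C4-C7 at the transition state, 0.39, and that of C8-N9, 0.38, are about the same. C4-C7 has covered 40% of the way to its product bond order at the transition state, and C8-N9 has covered 38% of the way to its product bond order. Across both, the two forming bonds have made 39% of their change in bond order on average, with a synchronicity of 0.97 at the transition state. C4-C7 and C8-N9 are about equally far along at the transition state. The blind forecast that the transition state would be central does not hold: the transition state is early.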